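Nothing is taken on trust here, so start at the reactant end, where two separate molecules lie side by side and every bond is still as drawn. One is `c1ccc([CH:2]=[N+:1]=[N-:6])cc1`, a phenyl ring carrying the carbon C2, which is doubly bonded to the positively charged N1, which in turn is doubly bonded to the negatively charged terminal N6. The other is `NC(=O)[CH:9]=[CH2:8]`, an amide whose carbonyl carbon carries C9, doubly bonded to the methylene end C8. The product is `NC(=O)[C@H:9]1[C@H:2](c2ccccc2)[N:1]=[N:6][CH2:8]1`, a ring made of five atoms: C9, C2, N1, N6 and C8.

What has to happen can be read from the drawings. C2-C9 forms and N6-C8 forms, and these two new bonds close the ring. C2-N1 drops to a single bond, and C9-C8 drops to a single bond. The formal charges on the two nitrogens are gone in the product. At the transition state the reacting atoms form a ring of five atoms, and the amide's carbonyl group lies s-cis to the reacting C9-C8 double bond.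

That leaves open what the drawings cannot tell. Does the path pass through one stage or through several? Where on it does the transition state lie? How long are the two new bonds there, and how high does the energy stand?

To answer any of this, two conventions must be fixed. On the bonds, by bond order is meant the Wiberg bond order in the IAO basis. On the energies, the level is B3LYP-D3(BJ)/def2-SVP in the gas phase and the energies are given in electronic energy, unless something else is named; a barrier is counted from the complex of the two partners.

As to the course of the path, the path has a single stage. The place to inspect is then its top, and there the things to look at are the two gaps that must close, the one between C2 and C9 and the one between N6 and C8. In the calculation, 46% into the stretch of the path in which the bonds change, the electronic energy at B3LYP-D3(BJ)/def2-SVP in the gas phase stands at 16.2 kcal/mol above the complex of the two partners; C2-C9 is 2.27 Å long (bond order 0.31), N6-C8 is 2.12 Å long (0.39). The location on the path is what I asked for next: the transition state lies at 46% of the stretch of the path in which the bonds change, and judged by how far the bond changes have come, the transition state is early.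

How high is the climb, then? The path's own answer is a barrier in electronic energy above the complex of the two partners at B3LYP-D3(BJ)/def2-SVP in the gas phase that comes to 16.2 kcal/mol. A sceptic wants a second opinion on the same geometry, and it is a barrier in electronic energy above the complex of the two partners at ωB97M-V/def2-TZVP//B3LYP-D3(BJ)/def2-SVP in the gas phase that comes to 17.8 kcal/mol.

How do the two new bonds proceed along the path? For the carbon-carbon bond, C2-C9 reaches half of its change at 58% of the stretch of the path in which the bonds change. For the nitrogen-carbon bond, N6-C8 reaches half of its change at 54% of that stretch.

What remains is the product end. There the question is what lengths the two ring-closing contacts have reached and where the energy stands. Computed near the end, 98% into the stretch of the path in which the bonds change, the electronic energy at B3LYP-D3(BJ)/def2-SVP in the gas phase stands at 14.9 kcal/mol below the complex of the two partners; C2-C9 is 1.68 Å long (bond order 0.88), N6-C8 is 1.57 Å long (0.94).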